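`CC(=O)[N-:5]/[N+:3](C)=[N:9]/C(F)F.FC(F)(F)[C:4]#[CH:2]`

Start with five atoms and take none of them on trust: N5, N3 and N9 from one molecule, C2 and C4 from the other, the ring of reacting atoms in which the bonds change. Here is the reaction as drawn: `CC(=O)[N-:5]/[N+:3](C)=[N:9]/C(F)F.FC(F)(F)[C:4]#[CH:2]>>CC(=O)[N:5]1[N:3](C)[N:9](C(F)F)[CH:2]=[C:4]1C(F)(F)F`.

The step drawn here, read from left to right, is a 1,3-dipolar cycloaddition of an azimine to an alkyne.

Check the drawing atom by atom. On the left, N3 bears a methyl group and the formal positive charge; N5 bears the acetyl group and the formal negative charge; N9 bears the difluoromethyl group and is drawn with a double bond to N3. In the other molecule, C2 carries the hydrogen and C4 carries the trifluoromethyl group, and the two are joined by a triple bond. On the right, the ring counts N5, N3, N9, C2 and C4 and nothing else. Two bonds form, N9-C2 and N5-C4: the carbon with the hydrogen goes to the nitrogen with the difluoromethyl group, and the carbon with the trifluoromethyl group goes to the nitrogen with the acetyl group. N9-N3 drops to a single bond. C2-C4, drawn triple on the left, is drawn double in the ring. The formal charges are gone on the right.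

That much the drawing settles. It leaves open where the saddle point lies on the path and what it costs to reach it; these need numbers, and numbers need terms. Before a single number is admitted, the terms: what follows is electronic energy at B3LYP-D3(BJ)/def2-SVP in the gas phase wherever nothing else is named, with each barrier counted from the complex of the two partners. The bond orders are of Wiberg's kind, in the IAO basis.

What separates N9 from C2, and N5 from C4, partway up the climb? 26% into the stretch of the path in which the bonds change, the electronic energy at B3LYP-D3(BJ)/def2-SVP in the gas phase stands at 11.4 kcal/mol above the complex of the two partners; N9-C2 is 2.30 Å long (bond order 0.16), N5-C4 is 2.50 Å long (0.12).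

Where, along that stretch, does the transition state sit? The transition state comes at 44% of the stretch of the path in which the bonds change. Judged by how far the bond changes have come, the transition state is early.

How high is that point? The calculation puts the climb at a 13.8 kcal/mol barrier in electronic energy above the complex of the two partners at B3LYP-D3(BJ)/def2-SVP in the gas phase, and beside it stands a 17.6 kcal/mol barrier in electronic energy above the complex of the two partners at ωB97M-V/def2-TZVP//B3LYP-D3(BJ)/def2-SVP in the gas phase.

What do N9-C2 and N5-C4 show once the saddle point is passed? 50% into the stretch of the path in which the bonds change, the electronic energy at B3LYP-D3(BJ)/def2-SVP in the gas phase stands at 13.4 kcal/mol above the complex of the two partners; N9-C2 is 1.96 Å long (bond order 0.46), N5-C4 is 2.27 Å long (0.30).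

And the rest? At 50% of that stretch the path is not yet at its end: the energy there lies 72.8 kcal/mol above the minimum at the product end of the path. For the step as drawn, the calculation gives a -59.4 kcal/mol reaction energy in electronic energy between the minima at the two ends of the path at B3LYP-D3(BJ)/def2-SVP in the gas phase.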